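Start with the drawing: `FC(F)(F)[C:2]([CH:8]=[CH2:1])=[CH2:4].C/[N:3]=[CH:6]/C1CC1>>C[N:3]1[CH2:1][CH:8]=[C:2](C(F)(F)F)[CH2:4][C@H:6]1C1CC1`. In the partner `[CH2:1]=[CH:8][C:2](=[CH2:4])C(F)(F)F` the trifluoromethyl group sits on C2, an inner carbon bonded directly to the methylene end C4, while the other end, C1, carries two hydrogens. In the partner `C/[N:3]=[CH:6]/C1CC1` a cyclopropyl group sits on C6 and a methyl group on N3. Both ends of each reacting unit are therefore easy to pick out. C4-C6 forms and C1-N3 forms, and a ring of six atoms closes in `C[N:3]1[CH2:1][CH:8]=[C:2](C(F)(F)F)[CH2:4][C@H:6]1C1CC1`. C6-N3 drops to a single bond, C4-C2 drops to a single bond, C8-C1 drops to a single bond, and C2-C8 rises to a double bond.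

The step drawn here, read from left to right, is a hetero-Diels-Alder reaction of a diene with a heterodienophile. The saddle point in the calculation is endo, with cyclopropyl as the reference group, and its reacting atoms form a ring of six atoms.

How high is the climb to that saddle point? Does one number answer this, or does the answer depend on the kind of energy and on where the count starts?

To fix the terms, here the level is ωB97M-V/def2-TZVP//B3LYP-D3(BJ)/def2-SVP in the gas phase, energies are told in electronic energy and a barrier is measured from the separated molecules, save where something else is named. On that footing the calculation gives a 24.1 kcal/mol barrier in electronic energy above the separated molecules at ωB97M-V/def2-TZVP//B3LYP-D3(BJ)/def2-SVP in the gas phase. Zero-point energy is the next thing to bring in, and the computed climb becomes a 25.7 kcal/mol barrier in electronic energy with zero-point energy above the separated molecules at ωB97M-V/def2-TZVP//B3LYP-D3(BJ)/def2-SVP in the gas phase.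

The enthalpy of activation is the heat that must go in, at constant pressure, to bring the starting molecules to the saddle point. For this step the calculation has a 25.0 kcal/mol barrier in enthalpy above the separated molecules at ωB97M-V/def2-TZVP//B3LYP-D3(BJ)/def2-SVP in the gas phase.

Free energy is the kind many chemists reach for, and here it comes out as a 39.2 kcal/mol barrier in free energy (harmonic, 1 atm) above the separated molecules at ωB97M-V/def2-TZVP//B3LYP-D3(BJ)/def2-SVP in the gas phase. The treatment of the low modes is a further choice, which brings a 39.9 kcal/mol barrier in free energy (low modes after Grimme, 1 atm) above the separated molecules at ωB97M-V/def2-TZVP//B3LYP-D3(BJ)/def2-SVP in the gas phase. The standard state is a choice as well, and with it the calculation arrives at a 38.0 kcal/mol barrier in free energy (low modes after Grimme, 1 M) above the separated molecules at ωB97M-V/def2-TZVP//B3LYP-D3(BJ)/def2-SVP in the gas phase. The harmonic treatment at that standard state comes to a 37.3 kcal/mol barrier in free energy (harmonic, 1 M) above the separated molecules at ωB97M-V/def2-TZVP//B3LYP-D3(BJ)/def2-SVP in the gas phase.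

What happens if the count starts somewhere else? The two partners also form a complex, a minimum at the reactant end of the path. From that minimum the computed climb is a 27.7 kcal/mol barrier in electronic energy above the complex of the two partners at ωB97M-V/def2-TZVP//B3LYP-D3(BJ)/def2-SVP in the gas phase. With the low modes treated as above, the same complex gives a 30.9 kcal/mol barrier in free energy (low modes after Grimme, 1 atm) above the complex of the two partners at ωB97M-V/def2-TZVP//B3LYP-D3(BJ)/def2-SVP in the gas phase.

How far apart do the two zeros lie? Counted from the complex of the two partners the barrier in electronic energy at B3LYP-D3(BJ)/def2-SVP in the gas phase is 5.0 kcal/mol higher than counted from the separated molecules. Keep basis-set superposition in mind: with a double-zeta basis, partners that sit close use each other's basis functions, so the complex and the saddle point both come out a few kcal/mol too low relative to the separated molecules.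

The step shows a reaction energy of -29.8 kcal/mol in electronic energy between the minima at the two ends of the path at B3LYP-D3(BJ)/def2-SVP in the gas phase. It also shows a reaction energy of -31.5 kcal/mol in electronic energy between the minima at the two ends of the path at ωB97M-V/def2-TZVP//B3LYP-D3(BJ)/def2-SVP in the gas phase.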